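On the left of `C1CC1[N+:9](=[CH2:5])[O-:4].FC(F)[C:7]1=[CH:3]CCC1>>FC(F)[C@@:7]12CCC[C@@H:3]1[CH2:5][N:9](C1CC1)[O:4]2`, N9 carries a cyclopropyl group and a formal positive charge, O4 carries a formal negative charge, and C5 is a methylene end with two hydrogens. The second partner is a five-membered carbon ring whose double bond joins C3 and C7. C7 bears the difluoromethyl group, and C3 bears one hydrogen. C5-C3 forms and O4-C7 forms, which closes a new ring of five atoms onto the existing ring. C5-N9 drops to a single bond, and C3-C7 drops to a single bond. The step drawn here, read from left to right, is a 1,3-dipolar cycloaddition of a nitrone to an alkene. The ring that holds the reacting double bond sits under the dipole's middle atom, and the group on that ring's reacting carbon points away from that atom.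

The forecaster judged a nitrone with a bare methylene end to be a very reactive dipole. It reasoned that the trisubstituted cyclic alkene would make bond formation at C7 harder. The ring should also have to pucker for both bonds to form at once. The forecaster expected a barrier a little above that of a simple terminal alkene. The forecaster reasoned that trading two pi bonds for two sigma bonds should release energy. The nitrogen would lose its formal charge in the same change. The new fused ring and the quaternary centre at C7 should take back only a part of that release.

What follows is electronic energy at ωB97M-V/def2-TZVP on geometries from B3LYP-D3(BJ)/def2-SVP in the gas phase, with each barrier counted from the separated molecules, wherever nothing else is named. For the saddle point of this step, the calculation gives a 12.5 kcal/mol barrier at ωB97M-V/def2-TZVP//B3LYP-D3(BJ)/def2-SVP in the gas phase, in electronic energy, above the separated molecules. On the height of the climb, the blind forecast of 16.0 kcal/mol for the barrier in electronic energy above the separated molecules at ωB97M-V/def2-TZVP//B3LYP-D3(BJ)/def2-SVP in the gas phase came out 3.5 kcal/mol too high. Across the levels, with the saddle point and the minima on both sides kept as optimised at B3LYP-D3(BJ)/def2-SVP, the barrier in electronic energy above the separated molecules in the gas phase comes to 5.8 kcal/mol at B3LYP-D3(BJ)/def2-SVP, 5.9 kcal/mol at B3LYP-D3(BJ)/6-31G(d), 13.7 kcal/mol at M06-2X/def2-TZVP and 12.5 kcal/mol at ωB97M-V/def2-TZVP. Two shifts measure these values against the level of the geometry. Going from B3LYP-D3(BJ)/def2-SVP to B3LYP-D3(BJ)/6-31G(d)//B3LYP-D3(BJ)/def2-SVP, in electronic energy in the gas phase, moves the barrier, counted from the separated molecules, by 0.1 kcal/mol: the two values count as about the same. Going from B3LYP-D3(BJ)/def2-SVP to M06-2X/def2-TZVP//B3LYP-D3(BJ)/def2-SVP, in electronic energy in the gas phase, raises the barrier, counted from the separated molecules, by 7.9 kcal/mol.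

The path ends at the bicyclic product `FC(F)[C@@]12CCC[C@@H]1CN(C1CC1)O2`. The step has a -29.5 kcal/mol reaction energy at ωB97M-V/def2-TZVP//B3LYP-D3(BJ)/def2-SVP in the gas phase, in electronic energy, between the minima at the two ends of the path. It also carries a -23.6 kcal/mol reaction energy at B3LYP-D3(BJ)/def2-SVP in the gas phase, in electronic energy, between the minima at the two ends of the path. The calculation yields a -40.8 kcal/mol reaction energy at ωB97M-V/def2-TZVP//B3LYP-D3(BJ)/def2-SVP in the gas phase, in electronic energy, between the separate, relaxed molecules of the two sides. The blind forecast of -29.0 kcal/mol for the reaction energy in electronic energy between the separate, relaxed molecules of the two sides at ωB97M-V/def2-TZVP//B3LYP-D3(BJ)/def2-SVP in the gas phase came out 11.8 kcal/mol too high.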